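`C[C:3](N)(N)[CH2:8][OH:7]`

The bonds in play are C3-H7, O7-H7, C3-C8 and C8-O7, and this is the step as drawn with its labels: `C[C:3](N)(N)[CH2:8][OH:7]>>C[CH:3](N)N.[O:7]=[CH2:8]`. Steps of two public data sets, computed anew, with the same pattern of forming, breaking and order-changing bonds between the same elements make up its class.

The starting material is a small open-chain amino alcohol with no ring in it and no formal charge on any atom. C3 is a quaternary carbon: it carries a methyl group, two amino groups and C8, and it has no hydrogen of its own. C8 is the methylene carbon, with two hydrogens, and it is joined to C3 and to O7. O7 is the alcohol oxygen, and it carries H7, the hydrogen that changes partner in this step. The equation shows no acid, base or other reagent: one molecule goes in and two come out.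

Reading it as a disconnection on a route plan, I cut the molecule at C3-C8. C3-C8 breaks, and that separates the carbon bearing the two amino groups from the alcohol carbon and its oxygen. O7-H7 breaks and C3-H7 forms, so H7 passes from O7 to C3. C8-O7 rises to a double bond in the same step. The methyl group, the two amino groups and the two hydrogens on C8 stay where they are drawn. At the saddle point the reacting atoms form a ring of four atoms: C3, C8, O7 and H7.

What comes out is a diamine, in which C3 now bears the former H7 in the place of C8, and formaldehyde, with its new carbon-oxygen double bond between C8 and O7.

Counted from the minimum at the reactant end of the path: electronic energies, gas phase, geometries from B3LYP-D3(BJ)/def2-SVP throughout. +0.1 kcal/mol: by so much this step's barrier moves from B3LYP/def2-SVP, 88.1 kcal/mol, to B3LYP-D3(BJ)/def2-SVP, 88.2 kcal/mol. Its class, 194 steps computed alike, has a median of 0.0 kcal/mol for that change, with eight of ten from -0.4 kcal/mol to +0.4 kcal/mol: this step lies inside that span. A small median move, 0.0 kcal/mol: what counts on a next step of this class computed alike is the allowance, 0.4 kcal/mol around the barrier at B3LYP/def2-SVP with the median added: it held in eight of ten or more of these steps. For this step too the sum came within the allowance: 88.1 kcal/mol, 0.1 kcal/mol from its barrier at B3LYP-D3(BJ)/def2-SVP; taken as it is, the barrier at B3LYP/def2-SVP misses that at B3LYP-D3(BJ)/def2-SVP by 0.1 kcal/mol; this step is one of the 194 steps counted.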